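The forecaster could see the drawn structures and the bonds that change; it could see no number from any calculation. The reaction as drawn is `c1(c(=O)oc2c([c:9]1[O-:7])=CC[C@](CCC)(CCc1ccccc1)C=2)[C@@H](c1ccccc1)CC.C=C[CH2:2][Br:1]>>[O:7]([CH2:2]C=C)[c:9]1c(c(=O)oc2=C[C@@](CC=c21)(CCC)CCc1ccccc1)[C@H](CC)c1ccccc1.[Br-:1]`. As drawn, the step is a substitution of halide by an aryloxide. In the substrate O7 carries the formal negative charge and is bonded to C9; in the allyl bromide C2 is the methylene carbon bonded to Br1. O7-C2 forms and C2-Br1 breaks.

The forecaster reasoned that the anion and the polar neutral partner would attract each other strongly on approach. It thought that the large, polarizable substrate would strengthen that attraction, so that the transition state could lie close to the isolated molecules. Other features were expected to oppose a transition state lying below them. The charge on O7 should be spread through the conjugated ring and into the lactone carbonyl, which should make O7 a weak, stabilized nucleophile. The branched benzylic substituent beside C9 and the ring vinyl hydrogen should add some cost at O7. The forecaster judged that the allyl group would stabilize the trigonal carbon at the saddle point, and that C2 would be a primary, unhindered center. The forecaster concluded that these effects would leave the transition state above the separate molecules. On geometry the forecaster reasoned that a stabilized nucleophile and limited driving force would give a somewhat late transition state. It expected C2-Br1 to be clearly stretched and O7-C2 to be long compared with a finished ether bond.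

A neural network potential named OrbMol v2 produced both geometries and energies. Counting starts at the separate molecules, with gas-phase electronic energy, if nothing else is said. For the height of the step the calculation finds a barrier of 6.6 kcal/mol, and the blind forecast of 2.0 kcal/mol for the barrier lay 4.6 kcal/mol too low. The path was followed from one starting conformer.

The structure of the saddle point comes next. GFN2-xTB yielded the Wiberg bond orders and the charges. Between the two partners, the substrate has given up charge at the transition state, and the allyl bromide has taken up charge at the transition state. The bond that joins O7 to the ring carbon C9 has a bond order of 1.31 for C9-O7 at the transition state.

For the forming bond the reference is O7-C2 measuring 1.46 Å at the product end. The saddle point has a bond order of 0.38 for O7-C2 in the transition structure, with an O7-C2 length of 1.95 Å in the transition state. The forecast of 2.01 Å for O7-C2 turned out 0.06 Å too long.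

On the bromide side, the computation yields a C2-Br1 length of 1.97 Å at the path's reactant end. The saddle point carries a bond order of 0.35 for C2-Br1 in the transition structure, alongside C2-Br1 measuring 2.64 Å in the transition structure. The forecast of 2.37 Å for C2-Br1 came out 0.27 Å too short. The potential approximates ωB97M-V in def2-TZVPD.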